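`COC(=O)c1ccc([C@H:8]2[CH:4]=[CH:3][O:9]2)cc1`

The carbon C8 carries one hydrogen and an aryl ring, and the para position of that aryl ring bears the ester group. C8 is also bonded to the oxygen O9 and to the carbon C4, and it is the one stereocentre of the reactant. C4 and C3 each carry one hydrogen and are joined by a double bond inside the oxygen-containing ring, and C3 is also bonded to O9. The step as drawn is `COC(=O)c1ccc([C@H:8]2[CH:4]=[CH:3][O:9]2)cc1>>COC(=O)c1ccc(/[CH:8]=[CH:4]/[CH:3]=[O:9])cc1`. The reactant holds a four-membered ring of one oxygen and three carbons, besides the aryl ring. Reactant and product have the same atoms, so the step is an isomerisation, and nothing enters or leaves. On the product side this small ring is gone: C8, C4, C3 and O9 form an open chain that runs from the aryl ring to an aldehyde. O9-C8 breaks. O9-C3 rises to a double bond, and C3 becomes the aldehyde carbon, with O9 bonded to C3 alone. C3-C4 drops to a single bond. C4-C8 rises to a double bond, drawn with the aryl ring on C8 and the aldehyde carbon C3 on C4 trans to each other. The four atoms stay linked in the same sequence, C8 to C4 to C3 to O9, and one link of the ring is cut. The hydrogens on C8, C4 and C3 stay on their carbons. The aryl ring and the ester group keep all their bonds as drawn. In the product, double and single bonds alternate along the chain from the aryl ring to O9. What barrier does this ring opening face?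

No structure was relaxed in a solvent: each number there rests on single points at the gas-phase geometries and is set against the gas phase; energies are electronic, at B3LYP-D3(BJ)/def2-SVP, the barrier counted from the minimum at the reactant end of the path; 0.5 kcal/mol or less counts as about the same. The calculation finds a barrier of 17.4 kcal/mol in the gas phase for this ring opening. In the conductor-like model acetonitrile lowers the barrier by 1.2 kcal/mol and toluene lowers it by 0.7 kcal/mol. In SMD acetonitrile lowers the barrier by 0.9 kcal/mol and toluene lowers it by 0.5 kcal/mol: the second counts as about the same as in the gas phase. Which of the two continuum models is used, the conductor-like one or SMD, moves the barrier by no more than 0.5 kcal/mol for either solvent. Charges are IAO charges. The labelled atoms are the ring oxygen O9 and the ring carbons C3, C4 and C8 of the reactant as drawn: O9-C8 breaks, O9-C3 and C4-C8 each rise to a double bond, and C3-C4 drops to a single bond. The labelled atoms bear 0.17 e more charge, whatever its sign, at the transition state than at the reactant end of the path. Of every 100 steps computed alike whose labelled atoms bear over 0.10 e more charge, signs aside, at the transition state, acetonitrile in the conductor-like model lowers the barrier in 64, leaves it about the same in 20 and raises it in 16: this step is one of the 64 with the lower barrier; in SMD acetonitrile lowers this step's barrier.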